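In `C[CH:1]=[CH2:5].[H]/[N:6]=[C:3](\C)O>>C[CH:1]1[CH2:5][NH:6][C:3]1(C)O`, one partner is propene: C1 carries a methyl group and one hydrogen, and C5, next to it, is a methylene end. The other partner is acetimidic acid, where C3 carries a methyl group and a hydroxyl group and is double-bonded to N6, which bears one hydrogen. The bonds that change in this step: a carbon-carbon bond forms, a carbon-nitrogen bond forms, a carbon-carbon double bond becomes a single bond and a carbon-nitrogen double bond becomes a single bond; the members of its class, steps that start from two molecules, drawn from a public data set and recomputed here, share this pattern. In the steps of one class the same bonds change and the same ones share an atom; the members have at most 10 non-hydrogen atoms. Each molecule brings one double bond to the step: C1-C5 in propene and C3-N6 in the acid. The methyl-bearing alkene carbon C1 pairs with C3, the carbon that bears the oxygen, and the bond C3-C1 forms. The methylene end C5 pairs with the nitrogen, and the bond N6-C5 forms. C1-C5 drops to a single bond, and C3-N6 drops to a single bond. At the saddle point the reacting atoms form a ring of four atoms. The product `C[CH:1]1[CH2:5][NH:6][C:3]1(C)O` has a new four-membered ring that holds one nitrogen and three carbons. In it, C3 bears its methyl and hydroxyl groups beside the new bond to C1, N6 keeps one hydrogen between C3 and C5, and C1 bears its methyl group and one hydrogen. Both barriers are electronic energies in the gas phase, counted from the separated molecules, on geometries from B3LYP-D3(BJ)/def2-SVP. This step's barrier reads 73.1 kcal/mol at B3LYP/def2-SVP and 66.7 kcal/mol at B3LYP-D3(BJ)/def2-SVP, a move by -6.4 kcal/mol. For that change the class's median is -7.2 kcal/mol over 85 steps computed alike; eight of ten lie between -8.4 kcal/mol and -5.9 kcal/mol; this step lies inside that span. Take the barrier at B3LYP/def2-SVP of a next step computed alike and add the median of its class; the barrier at B3LYP-D3(BJ)/def2-SVP should lie within 1.3 kcal/mol of that: in the class itself that held for eight of ten or more of the steps. This step's own barriers, 73.1 kcal/mol at B3LYP/def2-SVP and 66.7 kcal/mol at B3LYP-D3(BJ)/def2-SVP, differ by 6.4 kcal/mol; once the median is added the distance is 0.8 kcal/mol (the sum: 65.9 kcal/mol): within the allowance. This step belongs to the 85 steps counted.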